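All the forecaster could see was the drawing of the reaction and the list of bonds that change. Every number of the calculation stayed out of its sight. The drawing is this: `C[CH:6]=[N+:9]=[N-:7].C/[CH:5]=[CH:4]/C>>C[C@@H:6]1[N:9]=[N:7][C@@H:4](C)[CH:5]1C`.

As drawn, from left to right, this step is a 1,3-dipolar cycloaddition of a diazo compound to an alkene.

Partner A is `C[CH:6]=[N+:9]=[N-:7]`, which bears C6, N7 and N9, and partner B is `C/[CH:5]=[CH:4]/C`, which bears C4 and C5.

Start with the atoms. C6 carries one methyl group and one hydrogen and is doubly bonded to N9, and N9 is doubly bonded to the end nitrogen N7. The formal plus charge sits on N9 and the formal minus charge on N7. The alkene has one methyl group and one hydrogen on C4, the same on C5, and the two methyl groups stand trans across the double bond. In the product a five-membered ring has closed, running from C6 through N9, N7, C4 and C5 and back to C6, and it carries no formal charges. Two bonds form, C6-C5 and N7-C4. C5-C4 drops to a single bond, and C6-N9 drops to a single bond as well. N9 and N7 are drawn doubly bonded on both sides of the arrow.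

From these structures the forecaster reasoned that the carbon end of the diazo compound was the nucleophilic end. It expected C6-C5 to be the shorter of the two forming bonds at the transition state, and it expected N7-C4 to stay noticeably longer. It guessed a length for each. The forecaster reasoned that the step would release plenty of energy, since two pi bonds would give two sigma bonds. It concluded that the transition state should be early, with both forming bonds still long. The forecaster thought that lost rotational and translational freedom should raise the free-energy barrier above the complex of the two partners, and it thought that the methyl groups would add to that by getting in the way of the approach. It also judged that the methyl groups on the alkene would be slightly unhelpful, as electron donors facing a dipole that wanted an electron-poor partner. It guessed a value for the barrier on that reasoning.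

Now the optimised saddle point. It has a single imaginary frequency of 460i cm-1, and the path runs in one stage.

The two new bonds are the place to look next. For the carbon-carbon contact, the optimised structure has a C6-C5 distance of 2.28 Å at the transition state. The forecast of 2.25 Å for C6-C5 turned out 0.03 Å too short, which counts as a hit. On the nitrogen side the same structure has an N7-C4 distance of 2.27 Å. The forecast of 2.45 Å for N7-C4 turned out 0.18 Å too long. The finished ring has a C6-C5 distance of 1.55 Å at the product end of the path and an N7-C4 distance of 1.49 Å. Then there is the vibration that carries the system across the saddle point. Of the stretching of the two forming bonds in the imaginary mode, C6-C5 makes up 60%.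

Distances alone leave open how much bonding is already there. By bond order is meant the Wiberg bond order in the IAO basis, by charge the IAO charge, at B3LYP-D3(BJ)/def2-SVP. The new pair stands at a C6-C5 bond order of 0.34 at the transition state and an N7-C4 bond order of 0.30. The bonds of the starting molecules stand at a C6-N9 bond order of 1.27, a C5-C4 bond order of 1.56 and an N9-N7 bond order of 2.26. On the way to the ring, C6-C5 has covered 35% of the way to its product bond order, and N7-C4 has covered 31% of the way to its product bond order. The two forming bonds have made 33% of their change in bond order on average. At the transition state, C6-C5 and N7-C4 are about equally far along. The blind forecast that the transition state would be early holds: the transition state is early.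

The orbitals of the two partners come next. For the diazo partner the calculation places the HOMO of partner A at -5.7 eV at B3LYP-D3(BJ)/def2-SVP and the LUMO of partner A at -1.2 eV at B3LYP-D3(BJ)/def2-SVP. For the alkene it has the HOMO of partner B at -6.6 eV at B3LYP-D3(BJ)/def2-SVP and the LUMO of partner B at 0.7 eV at B3LYP-D3(BJ)/def2-SVP. The gap from the HOMO of partner B to the LUMO of partner A at B3LYP-D3(BJ)/def2-SVP, 5.4 eV, is smaller than the gap from the HOMO of partner A to the LUMO of partner B at B3LYP-D3(BJ)/def2-SVP, 6.4 eV. Charge crosses between the two as well: partner A has given up 0.05 e of charge at the transition state, and partner B has taken up 0.05 e of charge at the transition state.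

That leaves the energies. Energies are given in free energy (low modes after Grimme, 1 atm) at ωB97M-V/def2-TZVP//B3LYP-D3(BJ)/def2-SVP in the gas phase and a barrier is counted from the complex of the two partners, unless something else is named. Pulling each partner into its saddle-point shape takes energy, and the calculation has an electronic distortion energy of partner A of 19.6 kcal/mol at B3LYP-D3(BJ)/def2-SVP in the gas phase and an electronic distortion energy of partner B of 8.6 kcal/mol at B3LYP-D3(BJ)/def2-SVP in the gas phase. Against this stands an electronic interaction energy of -14.4 kcal/mol between the two distorted partners at the transition state at B3LYP-D3(BJ)/def2-SVP in the gas phase. Over the whole step there is a reaction energy of -28.7 kcal/mol in free energy (low modes after Grimme, 1 atm) between the minima at the two ends of the path at ωB97M-V/def2-TZVP//B3LYP-D3(BJ)/def2-SVP in the gas phase.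

Last comes the height of the climb. With the saddle point and the minima on both sides kept as optimised at B3LYP-D3(BJ)/def2-SVP, the barrier in free energy (low modes after Grimme, 1 atm) above the complex of the two partners in the gas phase comes to 21.5 kcal/mol at B3LYP-D3(BJ)/def2-SVP, 20.2 kcal/mol at B3LYP-D3(BJ)/6-31G(d), 21.6 kcal/mol at PBE0-D3(BJ)/def2-TZVP, 24.3 kcal/mol at ωB97X-D/6-311+G(d,p) and 24.1 kcal/mol at ωB97M-V/def2-TZVP. The blind forecast of 27.0 kcal/mol for the barrier in free energy (low modes after Grimme, 1 atm) above the complex of the two partners at ωB97M-V/def2-TZVP//B3LYP-D3(BJ)/def2-SVP in the gas phase turned out 2.9 kcal/mol too high.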